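Take the bonds to be made and broken in `N#Cc1cccc([C:2]#[C:9][CH2:6][O:1][CH:3]=[CH2:4])c1>>N#Cc1cccc([C:2]([CH2:4][CH:3]=[O:1])=[C:9]=[CH2:6])c1`: C4-C2 forms and O1-C6 breaks. C4 is the methylene end of the vinyl group on O1, and C2 is the alkyne carbon that bears the aryl ring. In the drawn product C3-O1 rises to a double bond and C6-C9 rises to a double bond, while C4-C3 drops to a single bond. The triple bond C9-C2 is drawn as a double bond in the allene. At the transition state the reacting atoms form a ring of six.

The step drawn here, read from left to right, is a propargyl Claisen-type [3,3]-sigmatropic rearrangement to an allene.

How high is the barrier of this step? A sceptic asks what that figure is made of before accepting it. Which kind of energy is being quoted, and from which point does the count start?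

What follows is electronic energy at ωB97M-V/def2-TZVP on geometries from B3LYP-D3(BJ)/def2-SVP in the gas phase wherever nothing else is named, with each barrier counted from the reactant at its lowest located minimum. On that footing the step carries a 34.0 kcal/mol barrier in electronic energy above the reactant at its lowest located minimum at ωB97M-V/def2-TZVP//B3LYP-D3(BJ)/def2-SVP in the gas phase.

What has to be known next is the effect of the vibrations. With the zero-point term included, the step stands at a 32.0 kcal/mol barrier in electronic energy with zero-point energy above the reactant at its lowest located minimum at ωB97M-V/def2-TZVP//B3LYP-D3(BJ)/def2-SVP in the gas phase. Going from electronic energy to electronic energy with zero-point energy at B3LYP-D3(BJ)/def2-SVP in the gas phase lowers the barrier, counted from the reactant at its lowest located minimum, by 2.0 kcal/mol.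

Does the picture hold up as enthalpy? That count comes to a 31.7 kcal/mol barrier in enthalpy above the reactant at its lowest located minimum at ωB97M-V/def2-TZVP//B3LYP-D3(BJ)/def2-SVP in the gas phase.

And as free energy? The harmonic treatment brings a 33.5 kcal/mol barrier in free energy (harmonic, 1 atm) above the reactant at its lowest located minimum at ωB97M-V/def2-TZVP//B3LYP-D3(BJ)/def2-SVP in the gas phase. Going from electronic energy to free energy (harmonic, 1 atm) at B3LYP-D3(BJ)/def2-SVP in the gas phase moves the barrier, counted from the reactant at its lowest located minimum, by 0.5 kcal/mol, which counts as about the same.

The soft vibrations deserve a separate question. The treatment of low modes after Grimme gives each vibration an entropy between that of a harmonic oscillator and that of a free rotor, closer to the rotor the softer the vibration, and keeps zero-point energy and enthalpy harmonic. Applied here, it brings a 32.8 kcal/mol barrier in free energy (low modes after Grimme, 1 atm) above the reactant at its lowest located minimum at ωB97M-V/def2-TZVP//B3LYP-D3(BJ)/def2-SVP in the gas phase.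

What of the standard state? For the molar one, the harmonic treatment stands at a 33.5 kcal/mol barrier in free energy (harmonic, 1 M) above the reactant at its lowest located minimum at ωB97M-V/def2-TZVP//B3LYP-D3(BJ)/def2-SVP in the gas phase, and the Grimme treatment at a 32.8 kcal/mol barrier in free energy (low modes after Grimme, 1 M) above the reactant at its lowest located minimum at ωB97M-V/def2-TZVP//B3LYP-D3(BJ)/def2-SVP in the gas phase.

One question remains about the barrier: where does the count begin? Every figure so far starts from the reactant at its lowest located minimum. The minimum at the reactant end of the path is a starting point of its own, and from there the step has a 32.4 kcal/mol barrier in electronic energy above the minimum at the reactant end of the path at ωB97M-V/def2-TZVP//B3LYP-D3(BJ)/def2-SVP in the gas phase.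

Where does the step lead? The step ends with a -21.8 kcal/mol reaction energy in electronic energy between the minima at the two ends of the path at ωB97M-V/def2-TZVP//B3LYP-D3(BJ)/def2-SVP in the gas phase. The calculation also finds a -23.1 kcal/mol reaction energy in electronic energy between the minima at the two ends of the path at B3LYP-D3(BJ)/def2-SVP in the gas phase.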